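The question: what does this step make and break at its reacting atoms, and what do its two sides come to?

In `COC(=O)[c:8]1c(=O)o[cH:1][cH:2][cH:3]1.O=C[CH:4]=[CH2:5]>>COC(=O)[C@:8]12C(=O)O[C@H:1]([CH:2]=[CH:3]1)[CH2:5][C@@H:4]2C=O`, the ester group sits on C8, the aldehyde group sits on C4, the ring oxygen stands next to C1, the ring carbonyl carbon stands next to C8, and C5 is a methylene end. The step drawn here, read from left to right, is a Diels-Alder reaction of a 2-pyrone with an alkene.

The left side holds two molecules. The pyrone `COC(=O)c1cccoc1=O` is a six-membered ring of five carbons and one oxygen, with a carbonyl group in the ring. The alkene `[CH2:5]=[CH:4]C=O` has its carbon-carbon double bond between C4 and C5. The right side holds one molecule, `COC(=O)[C@]12C=C[C@H](C[C@@H]1C=O)OC2=O`.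

Two bonds form: C8-C4 and C1-C5. No pair of atoms loses its bond altogether; what is gone are double bonds. In the ring, C8-C3 drops to a single bond and C2-C1 drops to a single bond, while C3-C2 rises to a double bond. In the alkene, C4-C5 drops to a single bond.

C8 and C1 are now linked by three bridges of two atoms each: C3 and C2, C4 and C5, and the carbonyl carbon with the ring oxygen. Each of C8, C1, C4 and C5 carries four single bonds on the product side. Configuration is drawn at C8, C1 and C4.

The two reaction energies told here are taken between the separate, relaxed molecules of the two sides, as the product side's energy less the reactant side's; the class is one in which two molecules become one; everything here is at B3LYP-D3(BJ)/def2-SVP in the gas phase, the geometries and harmonic frequencies too; free energies are for ideal gases at 298.15 K, each species at 1 atm. For this step the calculation gives a reaction energy of -24.6 kcal/mol in electronic energy and of -6.1 kcal/mol in free energy: its correction is +18.5 kcal/mol. +15.4 kcal/mol is the entropy term by itself: two freely moving molecules have become one, which trades translation and rotation for vibration; zero-point energy and thermal enthalpy make up the other +3.1 kcal/mol of the correction. Over 22,021 computed steps of every class in which two molecules become one (up to 28 non-hydrogen atoms), the correction has a median of +18.1 kcal/mol, and four in five lie between +16.1 kcal/mol and +19.7 kcal/mol; without a class to go by, the estimate is the electronic reaction energy plus 18.1 kcal/mol, give or take 2.0 kcal/mol. That count is mostly of cycloadditions, though, and a whole class of any kind can lie outside its margin, often at about 15 kcal/mol. Counting this class alone, 317 steps give a median correction of +18.8 kcal/mol, four in five between +18.1 kcal/mol and +19.5 kcal/mol; the step told here stands inside that range. For a further step of the class: add 18.8 kcal/mol to its electronic reaction energy to obtain the one in free energy; margin 0.7 kcal/mol, that range's farthest reach from its median; neither margin says how accurate a reaction energy is at this level: each measures the spread of the correction. Worked on this step, the rule by the count of molecules gives -6.5 kcal/mol; computed: -6.1 kcal/mol; 0.4 kcal/mol apart, inside the count's margin of 2.0 kcal/mol. By the class's median, -24.6 kcal/mol plus 18.8 kcal/mol, the estimate for this step is -5.8 kcal/mol: a gap of 0.3 kcal/mol to the computed -6.1 kcal/mol, inside the class's margin of 0.7 kcal/mol; of the two the class's rule lands nearer.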